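Bond ledger for `C[C:8]#[N+:6][C-:1](c1cccc(C#N)c1)[CH:9]=[CH2:4]>>C[C:8]1=[N:6][C:1](c2cccc(C#N)c2)=[CH:9][CH2:4]1`: C8-C4 forms, C8-N6 drops to a double bond, C9-C4 drops to a single bond, C1-C9 rises to a double bond, and nothing is drawn as breaking outright. The reactant is an open chain with two formal charges, plus on N6 and minus on C1, which cancel. Going along it: C8 carries a methyl group and is triply bound to N6, and N6 is singly bound to C1. C1 is the carbanion carbon and holds two carbon substituents, a phenyl ring with a cyano group meta to the attachment point, and C9. C9 has one hydrogen, and C4 is the methylene end of the vinyl group. The reacting ends of the chain are C8 and C4, joined through N6, C1 and C9. The product is neutral and holds a new ring of five atoms, one nitrogen and four carbons. C4 is now a ring methylene. A card (a summary in numbers, counted over reactions of one class) of this reaction's class rests on 42 reactions that we have computed ourselves; each is, as drawn, a 1,5-electrocyclisation of a C-vinyl nitrile ylide; these reactions all start from a C-vinyl nitrile ylide with methyl on the nitrile carbon and a second group on the carbanion carbon. The setting: electronic energy, ωB97M-V/def2-TZVP//B3LYP-D3(BJ)/def2-SVP, the gas phase; a barrier is measured from the minimum at the reactant end of the path. With 8.9 kcal/mol as their median, eight of ten of the card's barriers fall between 7.8 kcal/mol and 9.3 kcal/mol. For a member left out, the estimate by the others' median lies 0.4 kcal/mol from its calculated barrier on the mean; it comes within two kcal/mol for 98% of the members. This reaction's own estimate, made without it, is 8.9 kcal/mol. The calculation on this reaction itself puts the barrier at 8.8 kcal/mol. That lies inside the span of the card's middle eight tenths. Estimate and calculation lie 0.1 kcal/mol apart, the estimate too high; on the mean the card errs by 0.4 kcal/mol, so this miss is the smaller. At the saddle point, eight of ten of the card's reactions show C8-C4 at 2.41 Å to 2.47 Å; estimate 2.43 Å, calculation 2.42 Å.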